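The reactant `C=[C:8]([CH:3]=[C:9]=[CH2:6])[NH:1]C` carries three groups on the carbon C8: a terminal methylene group joined by a double bond, the nitrogen N1, and the carbon C3. N1 bears a methyl group and the hydrogen H1. C3 is one end of an allene unit, C9 is its central carbon, and C6 is its terminal methylene carbon. Two channels are on hand for this one structure.

Channel 1 is written `C=[C:8]([CH:3]=[C:9]=[CH2:6])[NH:1]C>>[CH3:6][C:9]#[CH:3].C=[C:8]=[N:1]C`. Between reactant and products, C6-H1 forms, N1-H1 breaks and C8-C3 breaks. The reacting atoms N1, H1, C6, C9, C3 and C8 make up a ring of six atoms at the saddle point, and the product side holds two molecules, `C#CC` and `C=C=NC`. Channel 2 is written `C=C([CH:3]=[C:9]=[CH2:6])[NH:1]C>>C=C1[CH-:3][C:9](=[CH2:6])[NH+:1]1C`. Here N1-C9 forms as the only new bond, the atoms N1, C8, C3 and C9 close a ring of four, and the single product `C=C1[CH-:3][C:9](=[CH2:6])[NH+:1]1C` is drawn with a positive formal charge on N1 and a negative one on C3.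

From the structures alone, the forecaster reasoned that the hydrogen shift in channel 1 would move its electrons in a closed loop of six atoms. It reasoned that the nitrogen lone pair would help to build the new cumulated double bond, and that two neutral products should keep the saddle point from lying very late. For channel 2 the forecaster argued that separated charges without any surrounding medium should be costly, and that a small ring with two exocyclic double bonds would add to the cost. It thought that delocalisation of the negative charge over the two neighbouring alkenes would not offset the charge separation. The forecaster expected that channel 1 would have the lower barrier by a clear margin.

For reading the saddle points, charges are IAO charges and bond orders are Wiberg bond orders in the IAO basis, at B3LYP-D3(BJ)/def2-SVP on the data set's geometries. In the six-membered ring the calculation gives 1.24 Å for C6-H1 and 1.53 Å for N1-H1 and 1.97 Å for C8-C3 at the transition state of channel 1. The atoms of the shifting hydrogen and its two partners show a charge of 0.20 e on H1, a charge of -0.30 e on N1 and a charge of -0.40 e on C6. Across the breaking carbon-carbon bond the calculation gives a charge of 0.16 e on C8 and a charge of -0.21 e on C3. In the four-membered ring the calculation gives N1-C9 measuring 1.84 Å at the transition state of channel 2. Its two atoms show a charge of -0.19 e on N1 and a charge of 0.14 e on C9. On where the two saddle points stand between their sides: the transition state is late in both channels.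

The next question is how high each saddle point lies, and for that a convention is needed: barriers are counted from the reactant as the data set optimised it on its own; unless something else is named they are given in electronic energy, in the gas phase, at B3LYP-D3/TZVP. The energies are the RGD1 data set's own, at B3LYP-D3/TZVP; the set assigned each saddle point to its reaction with a trained classifier and reports no path followed from any of them at a DFT level; bond orders and charges are ours, at B3LYP-D3(BJ)/def2-SVP on the data set's geometries. On which barrier is which: the blind forecast that channel 1 would have the lower barrier does not hold: the barrier in electronic energy at B3LYP-D3/TZVP in the gas phase (above the reactant as the data set optimised it on its own) on channel 2, 43.6 kcal/mol, is lower than that on channel 1, 64.9 kcal/mol. By the calculation, the barrier in electronic energy at B3LYP-D3/TZVP in the gas phase (above the reactant as the data set optimised it on its own) of channel 2 lies 21.3 kcal/mol below that of channel 1. On the size of the gap: the blind forecast of 12.0 kcal/mol for the gap by which channel 1 would lie below the other, both barriers taken in electronic energy at B3LYP-D3/TZVP in the gas phase (above the reactant as the data set optimised it on its own), came out 33.3 kcal/mol too large. By these barriers, channel 2 is favoured over channel 1, of the channels that the data set holds from this reactant.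

What remains is the energy of the two product sides. By the calculation, the reaction energy in electronic energy at B3LYP-D3/TZVP in the gas phase (between the molecules of the two sides, each as the data set optimised it on its own) on channel 1, 30.2 kcal/mol, is lower than that on channel 2, 34.6 kcal/mol.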